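At the reactant end of the path stand two molecules, the nitrone `[O-][N+]1=CCCC1` and the alkene `C=C(C)C`. The step as drawn is `C1C[N+:5]([O-:7])=[CH:3]C1.C[C:2](C)=[CH2:8]>>C[C:2]1(C)[C@@H:3]2CCC[N:5]2[O:7][CH2:8]1`. As drawn, from left to right, this step is a 1,3-dipolar cycloaddition of a nitrone to an alkene. In the nitrone, a ring of five atoms holds N5 and C3, joined by a double bond, and three methylene groups. N5 carries a formal positive charge, the oxygen O7 bound to it carries a formal negative charge, and C3 bears one hydrogen. In the alkene, C2 carries two methyl groups and is double-bonded to the methylene carbon C8. Two bonds form: C3-C2 and O7-C8. Each of them joins one end of the alkene to one end of the three-atom chain C3, N5, O7. C3-N5 drops to a single bond, and C2-C8 drops to a single bond. The drawn product, `C[C:2]1(C)[CH2:8][O:7][N:5]2CCC[C@H:3]21`, has a new ring of five atoms, made up of C2, C3, N5, O7 and C8, and this ring shares C3-N5 with the old ring. The three methylene groups of the nitrone take part in no drawn change, and the two methyl groups stay on C2.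

Unless something else is named, barriers are counted from the complex of the two partners and given in electronic energy, in the gas phase, at B3LYP-D3(BJ)/def2-SVP. The charges are IAO charges and the bond orders are of Wiberg's kind, in the IAO basis.

Where do C3 and C2, and O7 and C8, stand in the middle of the stretch in which the bonds change? 50% of the way along the stretch of the path in which the bonds change, the electronic energy at B3LYP-D3(BJ)/def2-SVP in the gas phase lies 20.0 kcal/mol above the complex of the two partners; C3-C2 measures 2.21 Å (bond order 0.38), O7-C8 measures 2.03 Å (0.39). Where does the transition state lie? The transition state is reached at 52% of the stretch of the path in which the bonds change. How far have the two forming bonds come at the transition state? The two forming bonds have made 42% of their change in bond order at the transition state, on average: by that measure (under 40% early, over 60% late) it is central; where it lies on the way, in per cent of the stretch, is another measure. How high is this transition state? The calculation gives the step a barrier of 20.1 kcal/mol at B3LYP-D3(BJ)/def2-SVP in the gas phase, in electronic energy, above the complex of the two partners. Beside it stands a barrier of 23.0 kcal/mol at ωB97M-V/def2-TZVP//B3LYP-D3(BJ)/def2-SVP in the gas phase, in electronic energy, above the complex of the two partners.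

Do C3-C2 and O7-C8 change one after the other, or together? Along the path C3-C2 and O7-C8 change together. Bond by bond, C3-C2 reaches half of its change at 57% of the stretch of the path in which the bonds change, and O7-C8 reaches half of its change at 57% of that stretch.

Then C3-C2 and O7-C8 are read once more, on the other side of the transition state. 74% of the way along the stretch of the path in which the bonds change, the electronic energy at B3LYP-D3(BJ)/def2-SVP in the gas phase lies 11.9 kcal/mol above the complex of the two partners; C3-C2 measures 1.93 Å (bond order 0.71), O7-C8 measures 1.78 Å (0.71). The path goes on beyond the point at 74% of that stretch: the energy there is still 29.3 kcal/mol above the minimum at the product end of the path. The calculation assigns the step a reaction energy of -17.4 kcal/mol at B3LYP-D3(BJ)/def2-SVP in the gas phase, in electronic energy, between the minima at the two ends of the path.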